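`C[C@@H](O)[CH2:9][C:6](=[O:4])[NH2:5]`

Six atoms form the ring in which the bonds change at the saddle point: H5, N5, C6, O4, C9 and H9. What has to be known about them is read from the drawn reaction, `C[C@@H](O)[CH2:9][C:6](=[O:4])[NH2:5]>>[H]/[N:5]=[C:6]1\[O:4][C@H:9]1[C@@H](C)O.[H][H]`. In the reactant `C[C@@H](O)[CH2:9][C:6]([NH2:5])=[O:4]`, H5 sits on the amide nitrogen N5, N5 is joined to the carbonyl carbon C6, C6 carries O4, and C6 is also joined to C9, the methylene carbon that holds H9. The carbinol carbon with its methyl and hydroxyl groups hangs on C9 and stands outside the ring of reacting atoms.

Which bonds must go? N5-H5 breaks and C9-H9 breaks. Which must come? H9-H5 forms, and the two hydrogen atoms leave as `[H][H]`. C9-O4 forms, so a ring of three atoms, C6, O4 and C9, closes in the product `[H]/[N:5]=[C:6]1\[O:4][C@H:9]1[C@@H](C)O`. In the drawn structures C6-O4 drops to a single bond and C6-N5 rises to a double bond.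

A sceptic now asks under which convention any height of this step is to be read. For what comes next, the level is B3LYP-D3(BJ)/def2-SVP in the gas phase and the energies are given in electronic energy, unless something else is named; a barrier is counted from the minimum at the reactant end of the path. The saddle point and the minima on both sides were optimised at B3LYP-D3(BJ)/def2-SVP, and every other level is a single point on those geometries.

How much does the barrier move when the level changes? Take M06-2X/def2-TZVP to begin with: set against B3LYP-D3(BJ)/def2-SVP, M06-2X/def2-TZVP//B3LYP-D3(BJ)/def2-SVP raises the barrier, counted from the minimum at the reactant end of the path, by 6.6 kcal/mol, both in electronic energy in the gas phase. And what does the step to ωB97M-V/def2-TZVP do? Here, set against B3LYP-D3(BJ)/def2-SVP, ωB97M-V/def2-TZVP//B3LYP-D3(BJ)/def2-SVP raises the barrier, counted from the minimum at the reactant end of the path, by 4.3 kcal/mol, both in electronic energy in the gas phase.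

With the shifts known, how high does the saddle point stand at each of the three levels? The calculation gives the heights in the same order of levels: on the geometries optimised at B3LYP-D3(BJ)/def2-SVP, the saddle point's and those of the minima on both sides, the barrier in electronic energy above the minimum at the reactant end of the path in the gas phase comes to 104.7 kcal/mol at B3LYP-D3(BJ)/def2-SVP, 111.4 kcal/mol at M06-2X/def2-TZVP and 109.1 kcal/mol at ωB97M-V/def2-TZVP.

What does the step cost between its two end points? At the geometry's own level the calculation gives a 75.7 kcal/mol reaction energy in electronic energy between the minima at the two ends of the path at B3LYP-D3(BJ)/def2-SVP in the gas phase. Next the calculation gives a 72.6 kcal/mol reaction energy in electronic energy between the minima at the two ends of the path at M06-2X/def2-TZVP//B3LYP-D3(BJ)/def2-SVP in the gas phase. For the third level the calculation gives a 74.4 kcal/mol reaction energy in electronic energy between the minima at the two ends of the path at ωB97M-V/def2-TZVP//B3LYP-D3(BJ)/def2-SVP in the gas phase.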